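`C[NH:5][CH2:9][N:8](O)[CH:1]=O`

How far does the barrier of this step shift between the two calculations, does the step go with its class, and what do I allow for on a next step of that class?

Let us take it from the drawing. The reacting atoms are N5, C9, N8 and C1: N5 carries a methyl group and a hydrogen, C9 is a methylene carbon between the two nitrogens, N8 carries a hydroxyl group, and C1 is the carbon of a formyl group on N8. The reaction is `C[NH:5][CH2:9][N:8](O)[CH:1]=O>>O[N:8]=[CH2:9].C[NH:5][CH:1]=O`.

This step is classed by the bonds that change in it: a carbon-nitrogen bond forms, two carbon-nitrogen bonds break and a carbon-nitrogen single bond becomes a double bond; the other members are steps that start from one molecule, taken from a public data set and computed anew, that share this pattern. Of a structure only the changing bonds, and which of them have an atom in common, decide on membership; 10 non-hydrogen atoms is the largest member's size.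

The reactant `C[NH:5][CH2:9][N:8](O)[CH:1]=O` is one open-chain molecule, and its formyl carbon C1 bears a hydrogen and a doubly bonded oxygen. N5 and C1 stand apart in the chain, with C9 and N8 between them, and the step joins these two ends: N5-C1 forms. N8-C1 breaks, which passes the formyl group from N8 to N5. C9-N5 breaks, and C9-N8 rises to a double bond. At the saddle point the reacting atoms N5, C9, N8 and C1 form a ring of four atoms. One molecule gives two: `[CH2:9]=[N:8]O`, with C9 as a methylene end on N8, and `C[NH:5][CH:1]=O`, with the formyl group on N5.

Barriers from the minimum at the reactant end of the path, in electronic energy, in the gas phase, on geometries optimised at B3LYP-D3(BJ)/def2-SVP. This step's barrier is 55.6 kcal/mol at M06-2X/def2-TZVP and 55.1 kcal/mol at ωB97M-V/def2-TZVP: it moves by -0.5 kcal/mol. For that change the class's median is -1.2 kcal/mol over 162 steps computed alike; eight of ten lie between -1.9 kcal/mol and -0.5 kcal/mol; this step lies at the upper edge of that span. For a next step of this class computed alike, add the class's median to its barrier at M06-2X/def2-TZVP and allow 0.7 kcal/mol either way for the barrier at ωB97M-V/def2-TZVP: of the steps counted, eight of ten or more bear that out. With nothing added this step's barrier at M06-2X/def2-TZVP lies 0.5 kcal/mol from the one at ωB97M-V/def2-TZVP; the class's median brings it to 54.4 kcal/mol, which is 0.7 kcal/mol off: within the allowance; for this one step adding the median widens the miss. This step is one of the 162 steps counted.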